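`C/[N:8]=[N+:9](\C)[N-:5]C1CC1.FC(F)(F)[C:1]#[CH:6]`

The bonds N8-C6 and N5-C1 are the ones to look for in the reaction as drawn: `C/[N:8]=[N+:9](\C)[N-:5]C1CC1.FC(F)(F)[C:1]#[CH:6]>>C[N:8]1[N:9](C)[N:5](C2CC2)[C:1](C(F)(F)F)=[CH:6]1`. The step drawn here, read from left to right, is a 1,3-dipolar cycloaddition of an azimine to an alkyne. The azimine is an open chain of three nitrogen atoms, N8, N9 and N5. N8 is joined to N9 by a double bond and bears a methyl group. N9, the middle nitrogen, has a methyl group of its own and a formal positive charge. N5, at the other end of the chain, has a formal negative charge and bears a cyclopropyl group. The alkyne is a terminal one, with a triple bond between C6, which bears the hydrogen, and C1, which bears the trifluoromethyl group. On the product side stands a single molecule, a five-membered ring of three nitrogen atoms and two carbon atoms, with no formal charges. Two bonds form, and no bond breaks. N8-C6 forms between the methyl-bearing end of the chain and the hydrogen-bearing carbon of the alkyne. N5-C1 forms between the cyclopropyl-bearing end and the carbon with the trifluoromethyl group. N8-N9 drops to a single bond. C6-C1 drops to a double bond, which is the one double bond of the ring. The geometries, the harmonic frequencies and the energies all come from one level, B3LYP-D3(BJ)/def2-SVP in the gas phase; throughout this class two molecules become one; for both reaction energies the reactant side's energy is taken off the product side's: a difference between the separate, relaxed molecules of the two sides. A correction of +4.4 kcal/mol leads from this step's reaction energy of -75.7 kcal/mol in electronic energy to -71.3 kcal/mol with zero-point energy. Zero-point energy is what vibrations hold even at absolute zero; where two molecules join, part of their translation and rotation turns into new vibrations, which add to the product side's zero-point energy. Whatever the class, over 22,029 computed steps in which two molecules become one, the largest with 28 non-hydrogen atoms, the median correction is +4.5 kcal/mol, four in five from +3.4 kcal/mol to +5.6 kcal/mol; where no class is known, add 4.5 kcal/mol to the electronic reaction energy and keep a margin of 1.1 kcal/mol. That margin comes from the classes counted, most of them cycloadditions, and holds less often outside them. Counting this class alone, 413 steps give a median correction of +4.1 kcal/mol, four in five between +3.6 kcal/mol and +4.5 kcal/mol; the step told here stands inside that range. The class's rule gives a further step's reaction energy with zero-point energy as its electronic reaction energy plus 4.1 kcal/mol, give or take 0.5 kcal/mol, as far as that range reaches from the median; both margins are on the correction between the two kinds of energy, neither on the level's own error. Here the rule by the count of molecules yields -71.2 kcal/mol and the calculation -71.3 kcal/mol: a gap of 0.1 kcal/mol, inside that rule's margin of 1.1 kcal/mol. With the class's median instead, -75.7 kcal/mol plus 4.1 kcal/mol makes -71.6 kcal/mol, 0.3 kcal/mol away from the computed -71.3 kcal/mol, inside the class's margin of 0.5 kcal/mol; the nearer estimate is the coarser one.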